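How far along its path does the saddle point of this step lie, and does the step go with the others of its class?

Let us begin at the reactant end of the path, before any bond has started to change, with the reaction as drawn: `FC(F)C[C:7](CC(F)F)=[O+:4][O-:8].C[OH:2]>>C[O:2][C:7](CC(F)F)(CC(F)F)[O:4][OH:8]`. The step drawn here, read from left to right, is a gas-phase addition of the O-H bond of a single water or alcohol molecule across a carbonyl oxide.

Take the carbonyl oxide, `FC(F)C[C:7](CC(F)F)=[O+:4][O-:8]`, atom by atom. C7 is the carbonyl carbon. It carries a drawn double bond to O4 and two single bonds to carbon. O4 bears a formal positive charge and is also joined to O8, which bears a formal negative charge and ends the chain. The two carbon groups on C7 are alike: each is a methylene group joined to a difluoromethyl group. C7 itself bears neither fluorine nor hydrogen. Each methylene carbon next to C7 carries two hydrogens, and the carbon beyond it carries two fluorines and one hydrogen. The molecule holds four fluorines in all.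

The alcohol, `C[OH:2]`, is methanol. Its oxygen, O2, carries a methyl group and H2.

Now read across the arrow. Two bonds form and one breaks. C7-O2 forms, and this new bond joins the oxygen of methanol to the carbonyl carbon. O8-H2 forms at the end atom of the carbonyl oxide. O2-H2 breaks, so H2 leaves the oxygen of methanol and ends up on O8. C7-O4 drops to a single bond.

The product is `C[O:2][C:7](CC(F)F)(CC(F)F)[O:4][OH:8]`. C7 has four single bonds there: to O2, to O4 and to the two side chains, which are drawn alike on both sides of the arrow. O2 keeps its methyl group, and this gives a methoxy group on C7. O4 and O8 stay joined, with the former H2 on O8, and this gives a hydroperoxy group on the same carbon. The formal charges on O4 and O8 are gone, and the product is drawn neutral.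

How much of the way from one end of the path to the other have C7-O2, O8-H2 and O2-H2 come at the saddle point?

A bond's progress is the share made of its change in Wiberg bond order from end to end of the path; the energies, electronic, in the gas phase, at B3LYP-D3(BJ)/def2-SVP, count from the complex of the two partners. This step's barrier is 7.4 kcal/mol and its reaction energy -28.6 kcal/mol. At the saddle point C7-O2 measures 2.00 Å (bond order 0.34), O8-H2 measures 1.40 Å (bond order 0.32) and O2-H2 measures 1.10 Å (bond order 0.56). On the mean the three forming and breaking bonds have come 32% of their way at the saddle point; the 79 steps of its class computed alike show a median of 27%, eight of ten between 20% and 32%: this step lies at the upper edge of that span, within a point of its end. Up to a reaction energy of -31.0 kcal/mol, their median, these steps make up the more downhill half, with saddle points at a median of 23%; the other half at 29%: in this class the bonds have come less far at the saddle points of the more downhill steps; this step is of the less downhill half. Its class beside two others computed alike, in the order of their median reaction energies; each gives that median and the median of how far the bonds have come at the saddle points: a 1,3-dipolar cycloaddition of an azomethine ylide to an alkene, 263 steps: -43.1 kcal/mol, 26%; this step's class, 79 steps: -31.0 kcal/mol, 27%; an electrocyclic ring opening of a cyclobutenone to a vinylketene, 709 steps: -1.0 kcal/mol, 59%. In this step's class the bonds have come within 7 points of the class's median in eight of ten or more of the steps: so much to allow for on a next step of the class; less far the more downhill that next step is.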